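`COC[C@]1(C(=O)OC)C[C@H:4]2[CH:8]=[N:6][C@@H:1]1[N:2]=[N:9]2>>COC[C@]1(C(=O)OC)C[CH:4]=[CH:8][N:6]=[CH:1]1.[N:9]#[N:2]`

`COC(=O)[C@@]1(OC(C)=O)C[C@H:4]2[CH:8]=[N:6][C@@H:1]1[N:2]=[N:9]2>>COC(=O)[C@@]1(OC(C)=O)C[CH:4]=[CH:8][N:6]=[CH:1]1.[N:9]#[N:2]`

The two reactions drawn here belong to one class: read from left to right, each is a retro-Diels-Alder loss of dinitrogen from the bridged adduct of an azine and an alkene or allene.

Both the methoxymethyl member and the acetoxy member start from one bridged skeleton. The bridgehead carbons C1 and C4 are joined by three two-atom bridges: N2 and N9, doubly bonded to each other, with N2 on C1 and N9 on C4; N6 and C8, also doubly bonded to each other, with N6 on C1 and C8 on C4; and a carbon bridge made up of a quaternary carbon on C1 and a methylene group on C4. The quaternary carbon carries a methyl ester group in both reactions. Two bonds break, C4-N9 and N2-C1, and no bond forms between atoms that were previously unbonded. N9-N2 becomes a triple bond, C4-C8 rises to a double bond, N6-C8 drops to a single bond, and C1-N6 rises to a double bond. The one group that is changed is the second substituent on the quaternary carbon: a methoxymethyl group, attached through its methylene carbon, in the methoxymethyl member, and an acetoxy group, attached through oxygen, in the acetoxy member. This substituent sits on an atom with no breaking bond of its own, next to C1, one of the two carbons whose bonds to nitrogen break. The products are dinitrogen, made up of N2 and N9, and a six-membered ring containing N6, in which the quaternary carbon retains both of its substituents.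

Both media use one set of geometries, optimised in the gas phase; every barrier below is an electronic energy at B3LYP-D3(BJ)/def2-SVP; gaps of 1.0 kcal/mol or less are left uncalled; a barrier means, for both members, the height above the reactant at its lowest located minimum.

In the gas phase the calculation gives 9.5 kcal/mol for the methoxymethyl member and 6.9 kcal/mol for the acetoxy member: the two lie 2.6 kcal/mol apart, and the acetoxy member has the lower barrier.

In a conductor-like polarizable continuum model of acetonitrile, the methoxymethyl member has a barrier of 11.2 kcal/mol and the acetoxy member one of 8.6 kcal/mol: the two lie 2.6 kcal/mol apart, and the acetoxy member has the lower barrier.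

The methoxymethyl member's barrier moves by +1.7 kcal/mol from the gas phase to the conductor-like model of acetonitrile, the acetoxy member's by +1.7 kcal/mol: taken as the acetoxy member's barrier less the methoxymethyl member's, the gap is -2.6 kcal/mol before the change and after, the same to the tenth.

Taking the counted pairs of the class together, 416 pairs of 385 reactions, the median size of a barrier's move is 1.7 kcal/mol, that of a gap's move 0.1 kcal/mol; 0.3 kcal/mol or less is the move of eight gaps in ten; taken over the 71 pairs whose gap is called in the gas phase: the same order in the conductor-like model of acetonitrile in 44, the other order in none, too close to call in 27; this pair is one of those counted.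

Where a further pair of the class comes in, the estimate of the gap in the conductor-like model of acetonitrile is the gap in the gas phase, to within 0.3 kcal/mol in eight cases of ten; against a gap's 0.1 kcal/mol, a barrier's own median move is 1.7 kcal/mol: twice as much or more; these numbers leave aside how near the continuum model comes to the truth.

The gap of this pair moves by 0.0 kcal/mol, which lies within the 0.3 kcal/mol that covers eight cases of ten; and the order stands: the lower barrier is the acetoxy member's in the gas phase and in the conductor-like model of acetonitrile.

How often such an estimate holds was counted on some computed cases of the class; for further cases it may hold less often.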